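The bonds to be made and broken, named by their atom labels, stand in the reaction as drawn: `C[Se@:3](=[O:8])[C@:7](C)(CCC1CC1)[CH3:9]>>C[Se:3][OH:8].C[C:7](CCC1CC1)=[CH2:9]`.

The step drawn here, read from left to right, is a selenoxide syn elimination.

Which bonds change between which atoms? One bond forms and two break. H9 passes from C9 to O8: H9-C9 breaks and H9-O8 forms. C7-Se3 breaks in the same step.

What sits at the reacting atoms of `C[Se@](=O)C(C)(C)CCC1CC1`? Se3 is drawn with a defined configuration and carries three partners: a methyl group, O8 through a double bond, and C7. Besides Se3, C7 bears C9, a further methyl group and a two-carbon chain that ends in a cyclopropyl ring. C9 is a methyl carbon, and H9 is one of its three hydrogens. C7 carries no hydrogen.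

What do the two products look like? In `C[Se:3][OH:8]`, Se3 stands between a methyl group and O8, joined to O8 by a single bond, and O8 carries the former H9. In `[CH2:9]=[C:7](C)CCC1CC1`, C9 is a methylene end. C9-C7 rises to a double bond.

A barrier is counted from the reactant at its lowest located minimum; all barriers rest on electronic energies from B3LYP-D3(BJ)/def2-SVP; no structure was relaxed in a solvent model: each such model acts on the gas-phase geometries as they are. In the gas phase this step's barrier is 16.6 kcal/mol; in a conductor-like polarizable continuum model of toluene it is 17.7 kcal/mol; the shift with the change of medium is +1.1 kcal/mol. Across the 134 steps counted in this class, a median shift of +1.1 kcal/mol is found, and a span of +0.4 kcal/mol to +1.5 kcal/mol for eight of ten; this step is one of the counted; it lies within that span. As for a further step of this class, the estimate of the barrier in the conductor-like model of toluene is the value in the gas phase plus 1.1 kcal/mol; that estimate has a margin of 0.7 kcal/mol, the farthest that the span runs from its median; the margin takes up the spread of the shift: how near a continuum model comes to a real solvent is another matter; with 0.7 kcal/mol of margin on 1.1 kcal/mol, eight cases of ten share the sign of the shift, while its size runs from +0.4 kcal/mol to +1.5 kcal/mol. For the step at hand, 16.6 kcal/mol plus 1.1 kcal/mol gives 17.7 kcal/mol, the very value computed in the conductor-like model of toluene, to the tenth; had nothing been added, 1.1 kcal/mol would lie between the two. This step's gas-phase barrier is better taken from ωB97M-V/def2-TZVP, which on the same geometries gives 24.7 kcal/mol.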